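At the reactant end of the path, no bond has started to change. The step is drawn as `CC(C)OC[CH:2]=[O+:4][BH-:9](C)C>>CC(C)OC[CH2:2][O:4][B:9](C)C`. The step drawn here, read from left to right, is a hydride shift from boron to carbon in the Lewis adduct of a borane and a carbonyl compound.

The structure on the left is one open-chain molecule built from two parts. The carbonyl part is an aldehyde: C2 carries one hydrogen, a methylene group and a double bond to O4. That methylene group is joined to the ether oxygen of an isopropoxy group, so the carbon next to C2 bears an alkoxy substituent. The borane part is dimethylborane: B9 carries two methyl groups and H9. O4 links the two parts, with a double bond to C2 and a single bond to B9. As drawn, O4 has a formal positive charge and B9 a formal negative charge, and the molecule as a whole is neutral. B9 has four neighbours: two methyl carbons, H9 and O4. C2 has three: O4, its own hydrogen and the methylene carbon.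

The structure on the right is again one molecule, now without formal charges. It is a borinic ester, in which O4 joins the dimethylboryl group to the carbon chain that carries the isopropoxy group. Reading across the arrow, one bond forms, H9-C2, and one bond breaks, B9-H9. The migrating hydrogen therefore passes between two atoms that are both bonded to O4, and it stays within the same molecule. C2-O4 drops to a single bond. B9-O4 is drawn as a single bond on both sides. In the product, C2 has four neighbours and has become a methylene group carrying the former H9 and its original hydrogen. B9 has three neighbours: the two methyl carbons and O4. The groups around the reacting atoms stay in place as drawn: both methyl groups remain on B9, the methylene group remains on C2, and the isopropoxy group remains on that methylene group. Four atoms take part in the bond changes: H9, C2, O4 and B9.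

A bond's progress is the share made of its change in Wiberg bond order from end to end of the path; the energies, electronic, in the gas phase, at B3LYP-D3(BJ)/def2-SVP, count from the minimum at the reactant end of the path. 11.0 kcal/mol up to the saddle point, -47.4 kcal/mol from end to end of the path. The saddle point has H9-C2 at 1.94 Å (bond order 0.09) and B9-H9 at 1.25 Å (bond order 0.80). The 186 steps of its class, computed alike, have a median of 10% for how far the two forming and breaking bonds have come at the saddle point, and eight of ten lie between 4% and 14%; here it is 13% on the mean: this step lies at the upper edge of that span, within a point of its end. Halved at the median of their reaction energies, -37.5 kcal/mol, these steps show a median of 12% at the saddle points of the more downhill half and of 9% in the other half: 3 points apart, the more downhill half the further along, but step by step the tie is weak (a correlation of -0.24 between reaction energy and progress; short of -0.50): in this class the two halves do not part clearly; this step is of the more downhill half. Beside two other classes computed alike, from the most downhill on, each with its median reaction energy and the median of how far the bonds have come at its saddle points: this step's own class, 186 steps: -37.5 kcal/mol, 10%; 32 steps of the kind a cycloreversion of a primary ozonide to a carbonyl oxide and a carbonyl compound: -10.1 kcal/mol, 54%; 624 steps of the kind a [1,5]-sigmatropic hydrogen shift: -1.7 kcal/mol, 49%. A next step of this step's class has 6 points to allow for around the class's median: eight of ten or more of its steps keep within that.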